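For the step `C[Si:4](C)(C)[C@@H:3]1[CH:7]=[CH:9][CH:1]=[C:5]1C1CC1>>C[Si:4](C)(C)[C@:5]1(C2CC2)[CH:3]=[CH:7][CH:9]=[CH:1]1`, how high is the barrier, and how far does that number differ from one level of theory to another?

Si4-C5 has to form and Si4-C3 has to break. As drawn, from left to right, this step is a [1,5]-sigmatropic shift of a silyl group around a cyclopentadiene ring. In the reactant, the five-membered ring carries the trimethylsilyl group on C3, which also bears a hydrogen, and the cyclopropyl group on the neighbouring ring atom C5. In the product, C5 bears both groups and C3 keeps its hydrogen. The double bonds of the ring change places in the same step: C3-C7 rises to a double bond, C1-C9 rises to a double bond, C5-C1 drops to a single bond and C9-C7 drops to a single bond.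

The saddle point between these two structures and the minima on both sides were optimised at B3LYP-D3(BJ)/def2-SVP in the gas phase. The two other levels, B3LYP-D3(BJ)/def2-TZVP and PBE0-D3(BJ)/def2-TZVP, are single points on those structures. How high is the saddle point at the level of the optimisation? What do the same structures give at each of the two other levels? And how far does each of those numbers lie from the first?

Unless something else is named, an energy here is an electronic energy at B3LYP-D3(BJ)/def2-SVP in the gas phase, and a barrier is counted from the reactant at its lowest located minimum. In the calculation, Si4 meets on its way from C3 to C5 a barrier of 17.3 kcal/mol in electronic energy above the reactant at its lowest located minimum at B3LYP-D3(BJ)/def2-SVP in the gas phase. The same saddle point and minima yield a barrier of 17.5 kcal/mol in electronic energy above the reactant at its lowest located minimum at B3LYP-D3(BJ)/def2-TZVP//B3LYP-D3(BJ)/def2-SVP in the gas phase. Next comes a barrier of 14.9 kcal/mol in electronic energy above the reactant at its lowest located minimum at PBE0-D3(BJ)/def2-TZVP//B3LYP-D3(BJ)/def2-SVP in the gas phase.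

Now the two ends of the step. Between reactant and product the calculation places a 4.5 kcal/mol reaction energy in electronic energy between the separate, relaxed molecules of the two sides at B3LYP-D3(BJ)/def2-SVP in the gas phase. The same pair of structures yields a 4.6 kcal/mol reaction energy in electronic energy between the separate, relaxed molecules of the two sides at B3LYP-D3(BJ)/def2-TZVP//B3LYP-D3(BJ)/def2-SVP in the gas phase. The remaining level gives a 4.6 kcal/mol reaction energy in electronic energy between the separate, relaxed molecules of the two sides at PBE0-D3(BJ)/def2-TZVP//B3LYP-D3(BJ)/def2-SVP in the gas phase.

That leaves the barrier at each single point set against the level that produced the structures. For the first of the two, going from B3LYP-D3(BJ)/def2-SVP to B3LYP-D3(BJ)/def2-TZVP//B3LYP-D3(BJ)/def2-SVP, in electronic energy in the gas phase, moves the barrier, counted from the reactant at its lowest located minimum, by 0.3 kcal/mol, which counts as about the same. For the second, going from B3LYP-D3(BJ)/def2-SVP to PBE0-D3(BJ)/def2-TZVP//B3LYP-D3(BJ)/def2-SVP, in electronic energy in the gas phase, lowers the barrier, counted from the reactant at its lowest located minimum, by 2.4 kcal/mol.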